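A: What becomes of this ring with its two neighbouring carbonyl groups, and which bonds does it give up?

B: Start with the groups on the reacting atoms, in the step as drawn: `O=C(c1cccc([C:8]2=[CH:3][C:1](=[O:9])[C:5](=[O:6])[O:7]2)c1)C(F)(F)F>>O=C(c1cccc([C:8]([CH:3]=[C:1]=[O:9])=[O:7])c1)C(F)(F)F.[C-:5]#[O+:6]`. The ring has five atoms: O7, C5, C1, C3 and C8. C8 carries the aryl group, a benzene ring with a trifluoroacetyl group in the meta position, and C8 is joined to C3 by the one carbon-carbon double bond of the ring. C3 carries a hydrogen and nothing else outside the ring. Next to it stands C1, a carbonyl carbon holding O9. C5 holds O6 as the other carbonyl group and stands between C1 and O7, so the two carbonyl carbons are bonded directly to each other, and O7 closes the ring back to C8.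

Now read across the arrow. On the right there are two species: `[C-:5]#[O+:6]`, carbon monoxide, made of C5 and O6, and `[O:9]=[C:1]=[CH:3][C:8](=[O:7])c1cccc(C(=O)C(F)(F)F)c1`, which holds all the other atoms. Count what C5 has to give up to get there: its bond to O7 and its bond to C1. So O7-C5 breaks and C5-C1 breaks, and these are the two bonds that break. The ring is gone, and an open chain runs from O7 through C8, C3 and C1 to O9. O7-C8 rises to a double bond, and C8 is then a ketone carbon bearing the aryl group. C3-C8 drops to a single bond. C1-C3 rises to a double bond, so C3, C1 and O9 make up a ketene unit. C5-O6 rises to a triple bond.

All of this is one step on the drawn arrow, with one saddle point between the ring and the two products. How high is that pass?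

Each number in a solvent rests on single points at the gas-phase geometries, in electronic energy at B3LYP-D3(BJ)/def2-SVP, and is set against the gas phase; the barrier is counted from the minimum at the reactant end of the path; up to 0.5 kcal/mol counts as about the same. For the step as drawn the calculation finds a barrier of 27.3 kcal/mol in the gas phase. C5 leaves the ring with O6 still on it. In the conductor-like model acetonitrile raises the barrier by 3.7 kcal/mol and toluene raises it by 2.0 kcal/mol. In SMD acetonitrile raises the barrier by 4.9 kcal/mol and toluene raises it by 3.0 kcal/mol. C1 keeps O9 and C3 keeps its hydrogen. For acetonitrile SMD leaves the barrier 1.2 kcal/mol above the conductor-like model's, the larger of the two gaps between the models. The aryl group stays on C8 on both sides of the arrow. Charges are IAO charges. The labelled atoms are the ring atoms O7, C5, C1, C3 and C8 with the carbonyl oxygens O6 and O9, and at them O7-C5 and C5-C1 break, O7-C8 and C1-C3 rise to double bonds, C5-O6 rises to a triple bond and C3-C8 drops to a single bond. At the transition state the labelled atoms bear about as much charge, signs aside, as at the reactant end of the path. In every 100 steps computed alike whose labelled atoms bear about as much charge, signs aside, at the transition state, acetonitrile in the conductor-like model lowers the barrier in 46, raises it in 18 and leaves it about the same in 36: this step belongs to the 18 with the higher barrier; in SMD acetonitrile raises this step's barrier.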